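`C[C:4]1=[CH:3][C:8](C)(C)[S:1][CH:6]=[CH:7]1`

Two methyl groups sit on C8, the saturated ring carbon next to S1, and a third methyl group sits on C4, in the reaction `C[C:4]1=[CH:3][C:8](C)(C)[S:1][CH:6]=[CH:7]1>>C/[C:4]([CH:3]=[C:8](C)C)=[CH:7]/[CH:6]=[S:1]`. The step drawn here, read from left to right, is a six-electron ring opening of a 2H-thiopyran, in which the bond from sulfur to the saturated ring carbon breaks, to an open-chain thiocarbonyl compound with a cis middle double bond. The reactant is a six-membered ring of S1, C6, C7, C4, C3 and C8, with sulfur as its one heteroatom. C3, C6 and C7 each carry one hydrogen. C3-C4 and C7-C6 are drawn double, and C4-C7 is drawn single. S1-C8 breaks, and the ring opens. C8-C3 rises to a double bond, C4-C7 rises to a double bond, and S1-C6 rises to a double bond. C3-C4 and C7-C6 each drop to a single bond. In the open chain, S1 is a terminal thiocarbonyl sulfur bound to C6 alone, and C8 bears its two methyl groups at the end of a carbon-carbon double bond.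

Both barriers count from the reactant at its lowest located minimum, at B3LYP-D3(BJ)/def2-SVP, with geometries and harmonic frequencies of that level, as an ideal gas at 298.15 K and 1 atm; in this class one molecule passes through the saddle point. A Gibbs free energy of activation adds to the electronic barrier the changes in zero-point energy, thermal enthalpy and, times minus the temperature, entropy. For this step the calculation gives 22.6 kcal/mol in electronic energy and 20.4 kcal/mol in free energy: its correction is -2.2 kcal/mol. By itself the entropy term is -0.9 kcal/mol: on one molecule's way to the saddle point, translation and nearly all rotation stay as they were. The class is counted over 53 steps: their median correction is -1.6 kcal/mol, and four in five of them fall between -2.2 kcal/mol and -1.4 kcal/mol; the step told here lies at the lower end of that range. An estimate for a further step of the class: its electronic barrier with 1.6 kcal/mol taken off, give or take 0.6 kcal/mol; at least four counted steps in five bear that out. Applied here the rule yields 21.0 kcal/mol, the calculation 20.4 kcal/mol; that leaves 0.6 kcal/mol, which is inside the margin. On the same geometries the more reliable ωB97M-V/def2-TZVP gives this step an electronic barrier of 30.6 kcal/mol.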